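`CC(=O)OC[N+:9](=[CH2:10])[CH-:8][C:7](C)=[C:1](C)[CH3:6]`

The bonds to be made and broken, H6-C10 and H6-C6, stand in the reaction `CC(=O)OC[N+:9](=[CH2:10])[CH-:8][C:7](C)=[C:1](C)[CH3:6]>>CC(=O)OC[N:9]([CH3:10])/[CH:8]=[C:7](/C)[C:1](C)=[CH2:6]`. The step drawn here, read from left to right, is a [1,6] shift of hydrogen from a methyl group, cis to the dipole on the far carbon of the vinyl group, to the methylene end of a vinyl azomethine ylide, giving an N-methyl-1-aminodiene. The reactant is an azomethine ylide, drawn with a formal positive charge on N9 and a formal negative charge on C8, and N9 also bears an acetoxymethyl group. C10 is a methylene carbon joined to N9 by a double bond. The vinyl group on C8 has its double bond between C7 and C1, and C6 is one of the two methyl carbons on C1. Counted along the chain from C6, the atoms run C1, C7, C8, N9 and C10, which makes C10 the sixth atom. The product is an open-chain diene with no formal charge, and its amino nitrogen N9 stands on C8. H6-C10 is the new bond, and H6-C6 is gone. C10 is now the carbon of a methyl group on N9, and C6 is a terminal methylene carbon. N9-C10 drops to a single bond. C7-C8 rises to a double bond, C1-C7 drops to a single bond, and C6-C1 rises to a double bond. As drawn, N9 and C1 stand cis across C7-C8. In this class one molecule becomes another; the level is B3LYP-D3(BJ)/def2-SVP in the gas phase, for geometries and harmonic frequencies too; a reaction energy here is the product side's energy less the reactant side's, taken between the reactant and the product, each at its lowest located minimum. The electronic reaction energy of this step, -27.3 kcal/mol, becomes -26.0 kcal/mol with zero-point energy: the correction amounts to +1.3 kcal/mol. Every vibration keeps some energy even at absolute zero, its zero-point energy, and the correction is the change of that energy; the number of molecules stays the same, so no free motion is traded for vibration: the correction comes from vibrations that have grown stiffer or softer. For the 17,607 computed steps of whatever class in which one molecule becomes another, the largest with 26 non-hydrogen atoms, the corrections have 0.0 kcal/mol as their median, and four in five of them lie from -0.9 kcal/mol to +1.9 kcal/mol; for a step whose class is not counted, that gives the rule by the count of molecules: the electronic reaction energy as it stands, margin 1.9 kcal/mol. In this class by itself 127 steps are counted: a median correction of +1.0 kcal/mol, with four in five from +0.6 kcal/mol to +1.6 kcal/mol; the step told here stands inside that range. The reaction energy with zero-point energy of a further step of this class is estimated as its electronic reaction energy plus 1.0 kcal/mol, the margin being 0.6 kcal/mol (how far that range reaches from its median: at least four in five of the counted steps stay within that margin); a margin here is on the correction alone, not on the reaction energy's own accuracy; this class's margin exceeds half of its median correction (0.6 kcal/mol against 1.0 kcal/mol): four in five counted steps are corrected the same way, by anything from +0.6 kcal/mol to +1.6 kcal/mol, so the class's rule gives the sign rather than the amount. Worked on this step, the rule by the count of molecules keeps -27.3 kcal/mol; the calculation has -26.0 kcal/mol; the two lie 1.3 kcal/mol apart, inside the count's margin of 1.9 kcal/mol. By the class's median, -27.3 kcal/mol plus 1.0 kcal/mol, the estimate for this step is -26.3 kcal/mol: a gap of 0.3 kcal/mol to the computed -26.0 kcal/mol, inside the class's margin of 0.6 kcal/mol; the nearer estimate is the class's.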